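In `CC(C)(C)O/[CH:6]=[CH:2]/[CH:5]=[CH:3]\[CH:9]=[CH2:1]` a chain of six carbon atoms runs from C6 through C2, C5, C3 and C9 to C1. C6 carries the tert-butoxy group through its oxygen atom and one hydrogen; C1 is a plain methylene end. The three double bonds of the chain are drawn at C2-C6, C3-C5 and C1-C9, with the middle one in the cis arrangement, as its marks in the drawing show.

What has to happen to reach `CC(C)(C)O[C@H:6]1[CH2:1][CH:9]=[CH:3][CH:5]=[CH:2]1`? The two ends of the chain are joined: C1-C6 forms, so a six-membered ring closes. In the same step C1-C9 drops to a single bond, C3-C5 drops to a single bond and C2-C6 drops to a single bond, while C9-C3 rises to a double bond and C5-C2 rises to a double bond. C6 ends as a saturated carbon with four different neighbours, still bearing the tert-butoxy group, and C1 ends as the ring's methylene group.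

At which level were the structures found, and how is the energy counted? For everything below, the level is B3LYP-D3(BJ)/def2-SVP in the gas phase and the energies are given in electronic energy, unless something else is named; a barrier is counted from the reactant at its lowest located minimum. The saddle point and the minima on both sides were optimised there, and each of the other levels is a single point on those geometries.

How high is the barrier at the geometry's own level? The ring closure has a 26.3 kcal/mol barrier in electronic energy above the reactant at its lowest located minimum at B3LYP-D3(BJ)/def2-SVP in the gas phase.

What comes out at the three other levels? Taken by name, the next level yields a 29.7 kcal/mol barrier in electronic energy above the reactant at its lowest located minimum at B3LYP/def2-SVP//B3LYP-D3(BJ)/def2-SVP in the gas phase. The level after it yields a 27.0 kcal/mol barrier in electronic energy above the reactant at its lowest located minimum at B3LYP-D3(BJ)/def2-TZVP//B3LYP-D3(BJ)/def2-SVP in the gas phase. The remaining level yields a 25.2 kcal/mol barrier in electronic energy above the reactant at its lowest located minimum at PBE0-D3(BJ)/def2-SVP//B3LYP-D3(BJ)/def2-SVP in the gas phase.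

What does the step release or cost? The geometry's own level has a -10.1 kcal/mol reaction energy in electronic energy between the separate, relaxed molecules of the two sides at B3LYP-D3(BJ)/def2-SVP in the gas phase. The single points return a -6.8 kcal/mol reaction energy in electronic energy between the separate, relaxed molecules of the two sides at B3LYP/def2-SVP//B3LYP-D3(BJ)/def2-SVP in the gas phase, then a -7.3 kcal/mol reaction energy in electronic energy between the separate, relaxed molecules of the two sides at B3LYP-D3(BJ)/def2-TZVP//B3LYP-D3(BJ)/def2-SVP in the gas phase. For the remaining level the result is a -15.0 kcal/mol reaction energy in electronic energy between the separate, relaxed molecules of the two sides at PBE0-D3(BJ)/def2-SVP//B3LYP-D3(BJ)/def2-SVP in the gas phase.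

How does each barrier stand against that of the geometry's own level? In the same order of levels, set against B3LYP-D3(BJ)/def2-SVP, B3LYP/def2-SVP//B3LYP-D3(BJ)/def2-SVP raises the barrier, counted from the reactant at its lowest located minimum, by 3.4 kcal/mol, both in electronic energy in the gas phase. Set against B3LYP-D3(BJ)/def2-SVP, B3LYP-D3(BJ)/def2-TZVP//B3LYP-D3(BJ)/def2-SVP moves the barrier, counted from the reactant at its lowest located minimum, by 0.7 kcal/mol, which counts as about the same, both in electronic energy in the gas phase. Set against B3LYP-D3(BJ)/def2-SVP, PBE0-D3(BJ)/def2-SVP//B3LYP-D3(BJ)/def2-SVP lowers the barrier, counted from the reactant at its lowest located minimum, by 1.1 kcal/mol, both in electronic energy in the gas phase.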